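Left side first, `C1CC1S[C:8]([O:9][CH2:6][CH:1]=[CH2:2])=[S:4]`: C8 carries three groups, namely the doubly bonded S4, O9, and a cyclopropylsulfanyl group, whose unlabelled sulfur ties C8 to a three-membered carbon ring. O9 carries the allyl chain: C6 is the methylene on oxygen, C1 the middle carbon with its one hydrogen, and C2 the terminal methylene, double-bonded to C1. Right side, `C1CC1S[C:8](=[O:9])[S:4][CH2:2][CH:1]=[CH2:6]`. As drawn, from left to right, this step is a [3,3] rearrangement of an O-allylic thiono compound to the S-allylic thiolo compound, drawn as one step. Reading the product the same way: C8 is a carbonyl carbon here, and it bears two sulfur atoms, S4 and the one of the cyclopropylsulfanyl group. S4 carries the allyl chain, joined through C2, which is a methylene on sulfur on this side, and C6 is the terminal methylene. The two molecules are isomers, each with one oxygen and with three carbons in the allyl chain. The reacting atoms are S4, C8, O9, C6, C1 and C2. New on the product side is S4-C2, and O9-C6 is lost. C8-O9 rises to a double bond and S4-C8 drops to a single bond. C6-C1 rises to a double bond and C1-C2 drops to a single bond. All energies are electronic energies in the gas phase; a reaction energy is the difference between the reactant and the product, each at its lowest located minimum; one set of geometries, optimised at B3LYP-D3(BJ)/def2-SVP, serves both levels. From B3LYP-D3(BJ)/def2-SVP to B3LYP-D3(BJ)/def2-TZVP this step's reaction energy goes from -13.8 kcal/mol to -15.9 kcal/mol, a shift of -2.1 kcal/mol. Over 367 counted steps of this class, the same change of level shifts the reaction energy by -2.3 kcal/mol in the median, by -2.7 kcal/mol to -1.8 kcal/mol in eight of ten; this step, one of those counted, lies inside that span. For a further step in this class, take 2.3 kcal/mol off its reaction energy at B3LYP-D3(BJ)/def2-SVP to estimate the one at B3LYP-D3(BJ)/def2-TZVP, give or take 0.5 kcal/mol, as far as that span reaches from the median; that margin is on the change of level alone. This step by the rule: -13.8 kcal/mol less 2.3 kcal/mol comes to -16.1 kcal/mol, where B3LYP-D3(BJ)/def2-TZVP gives -15.9 kcal/mol, 0.2 kcal/mol away, inside the margin; taken over unchanged, the value at B3LYP-D3(BJ)/def2-SVP would lie 2.1 kcal/mol from the one at B3LYP-D3(BJ)/def2-TZVP.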